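`CCO[C:1]1=[CH:5][C@@H:8](c2ccccc2)[S:6](=O)(=O)[CH2:3]1>>CCO[C:1](/[CH:5]=[CH:8]/c1ccccc1)=[CH2:3].O=[S:6]=O`

`O=C[C:1]1=[CH:5][C@@H:8](c2ccccc2)[S:6](=O)(=O)[CH2:3]1>>O=C[C:1](/[CH:5]=[CH:8]/c1ccccc1)=[CH2:3].O=[S:6]=O`

As drawn, from left to right, either reaction is a cheletropic loss of sulfur dioxide from a 3-sulfolene to a diene.

Same in both: the ring and nearly everything on it. Each reactant is a five-membered ring of four carbons and one sulfur, with two oxygens double-bonded to the sulfur. Going round by the labels: C1 is double-bonded to C5, C5 is joined to C8, C8 to S6, S6 to C3, and C3 to C1. C8 carries one hydrogen and the phenyl group, C5 one hydrogen, C3 two hydrogens.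

As drawn, two bonds break in each reaction: C8-S6 and C3-S6. No bond forms between atoms that start out unbonded. In the same step, C5-C1 drops to a single bond, C8-C5 rises to a double bond and C1-C3 rises to a double bond.

One group differs, and it sits on C1. In the ethoxy member, C1 bears an ethoxy group, attached through its oxygen. In the formyl member, C1 bears a formyl group, attached through its carbonyl carbon. C1 has no bond to S6, so the group is on neither atom that breaks away from sulfur. It is right next to C3, and C8 lies two bonds from C1.

Products: in each member, a diene running from C3 through C1 and C5 to C8, with the phenyl group on C8 and the member's own group on C1, plus sulfur dioxide.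

No structure is optimised anew for either level: the geometries are those of B3LYP-D3(BJ)/def2-SVP; the barriers are told in electronic energy, in the gas phase; the zero of both barriers is the reactant at its lowest located minimum; at 1.0 kcal/mol or less a gap counts as too close to call.

The ethoxy member comes to a barrier of 15.5 kcal/mol at B3LYP/def2-SVP, the formyl member to one of 14.2 kcal/mol: the two lie 1.3 kcal/mol apart, and the formyl member has the lower barrier.

The ethoxy member's barrier stands at 15.3 kcal/mol and the formyl member's at 15.7 kcal/mol at B3LYP-D3(BJ)/def2-SVP; with 0.4 kcal/mol between the two, the barriers are too close to call.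

Going from B3LYP/def2-SVP to B3LYP-D3(BJ)/def2-SVP, the barrier of the ethoxy member moves by -0.2 kcal/mol, that of the formyl member by +1.5 kcal/mol; the gap between the two, counted as the formyl member's barrier less the ethoxy member's, changes from -1.3 kcal/mol to +0.4 kcal/mol, by 1.7 kcal/mol.

Among 397 counted pairs that 293 reactions of the class form, by size, the median move is 0.7 kcal/mol for a barrier and 0.5 kcal/mol for a gap, and eight gaps of ten move by 1.1 kcal/mol or less; the order that is called at B3LYP/def2-SVP, in 246 pairs, stands at B3LYP-D3(BJ)/def2-SVP in 192, is turned round in none and is too close to call in 54; the count holds this pair too.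

When a further pair of the class is taken up, what the gap is at B3LYP/def2-SVP serves as the estimate at B3LYP-D3(BJ)/def2-SVP, and 1.1 kcal/mol is what eight of ten keep within; against a gap's 0.5 kcal/mol, a barrier's own median move is 0.7 kcal/mol: more, but not twice as much; these numbers are on the change of level alone, not on how true either level is.

This pair's own move of the gap, 1.7 kcal/mol, lies beyond the 1.1 kcal/mol of eight in ten; the pair's order, called at B3LYP/def2-SVP, comes too close to call at B3LYP-D3(BJ)/def2-SVP.

How often such an estimate holds was counted on some computed cases of the class; for further cases it may hold less often.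

B3LYP-D3(BJ)/def2-SVP puts the barriers too low: on the same geometries ωB97M-V/def2-TZVP gives 29.5 kcal/mol for the ethoxy member and 29.9 kcal/mol for the formyl member.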